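A: Start with the drawn lactone, `COc1ccc([C:1]2=[CH:2][CH2:3][C:9](=O)[O:4][C@@H:8]2C)cc1`. Its ring has six atoms: C1, C2, C3, C9, O4 and C8. C1 carries the aryl ring with its methoxy group, and it has a double bond to C2. C3 is a methylene group next to the carbonyl carbon C9. C8 carries a methyl group and a hydrogen, and it sits between C1 and the ring oxygen O4.

B: What has to change in the step `COc1ccc([C:1]2=[CH:2][CH2:3][C:9](=O)[O:4][C@@H:8]2C)cc1>>COc1ccc(/[C:1]([CH:2]=[CH2:3])=[CH:8]\C)cc1.O=[C:9]=[O:4]`?

A: C3-C9 and C8-O4 break, and C9 leaves with O4 as carbon dioxide. C3-C2 rises to a double bond, C1-C8 rises to a double bond, and C2-C1 drops to a single bond. O4-C9 gains double-bond character.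

B: Both paths share that list of bonds. Where is the fork?

A: In the geometry of the new C1-C8 double bond. The Z-alkene path leads to `[CH2:3]=[CH:2]/[C:1](=[CH:8]/C)c1ccc(OC)cc1`, with the methyl on C8 on the same side as the aryl ring. The E-alkene path leads to `[CH2:3]=[CH:2]/[C:1](=[CH:8]\C)c1ccc(OC)cc1`, with that methyl on the same side as the vinyl group made from C2 and C3.

B: What would one expect from the structures alone?

A: The forecaster reasoned that the emerging diene C3-C2-C1-C8 would stay roughly s-cis at the saddle point, with both ends still tied to the departing carbon dioxide. On the E-alkene path the methyl would sit on the inner side of that diene and would point toward the hydrogens on C3. On the Z-alkene path it would lie next to the aryl ring, and that ring could twist out of the diene plane, so the contact with its ortho hydrogens should be softer. The forecaster expected that the Z-alkene path would have the lower barrier, with a gap of the size one would attribute to a methyl forced inside an s-cis diene.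

B: And the two barriers?

A: Barriers are counted from the reactant at its lowest located minimum; unless something else is named they are given in electronic energy, in the gas phase, at ωB97M-V/def2-TZVP//B3LYP-D3(BJ)/def2-SVP. The blind forecast that the Z-alkene path would have the lower barrier holds: the barrier in electronic energy above the reactant at its lowest located minimum at ωB97M-V/def2-TZVP//B3LYP-D3(BJ)/def2-SVP in the gas phase on the E-alkene path, 51.0 kcal/mol, is higher than that on the Z-alkene path, 42.5 kcal/mol.

B: The size of the gap?

A: The blind forecast of 2.0 kcal/mol for the gap by which the Z-alkene path would lie below the other, both barriers taken in electronic energy above the reactant at its lowest located minimum at ωB97M-V/def2-TZVP//B3LYP-D3(BJ)/def2-SVP in the gas phase, came out 6.5 kcal/mol too small.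

B: Put the two paths side by side.

A: The barrier in electronic energy above the reactant at its lowest located minimum at ωB97M-V/def2-TZVP//B3LYP-D3(BJ)/def2-SVP in the gas phase of the E-alkene path lies 8.5 kcal/mol above that of the Z-alkene path, and the Z-alkene path is favoured over the E-alkene path, of the paths computed.

B: What do the two saddle points look like, starting with the breaking bonds?

A: The optimised structure on the Z-alkene path has lengths of 1.76 Å for C3-C9 and 2.22 Å for C8-O4 at the Z-alkene transition state. Its partner on the E-alkene path has lengths of 1.80 Å for C3-C9 and 2.23 Å for C8-O4 at the E-alkene transition state. Set directly against each other, C3-C9 at the Z-alkene transition state, 1.76 Å, is shorter than that bond at the E-alkene transition state, 1.80 Å.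

B: And the two breaking bonds relative to each other?

A: The charges are IAO charges and the bond orders are of Wiberg's kind, in the IAO basis, at B3LYP-D3(BJ)/def2-SVP. C8-O4 is further along than C3-C9 at the Z-alkene transition state, and at the E-alkene transition state, C8-O4 is further along than C3-C9. Along the reaction coordinate, the transition state is central in both paths.

B: What about the remaining distance and the atoms involved?

A: The two paths are about the same in the C8-O4 distance, the charge on C3, the charge on C8, the charge on O4 and the charge on C9, all at the transition state.

B: And once the products are apart?

A: The reaction energy in electronic energy between the separate, relaxed molecules of the two sides at ωB97M-V/def2-TZVP//B3LYP-D3(BJ)/def2-SVP in the gas phase on the E-alkene path, 5.8 kcal/mol, is higher than that on the Z-alkene path, 4.4 kcal/mol.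

B: What do the barriers look like at the level used for the geometries?

A: The barrier in electronic energy above the reactant at its lowest located minimum at B3LYP-D3(BJ)/def2-SVP in the gas phase on the E-alkene path, 45.2 kcal/mol, is higher than that on the Z-alkene path, 37.2 kcal/mol.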